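`C[CH:3]=[CH2:2].FC(F)(F)[C:1](=[O:6])[O:10][OH:7]>>C[C@@H:3]1[CH2:2][O:7]1.FC(F)(F)[C:1]([OH:6])=[O:10]`

`C[CH:3]=[CH2:2].C[C:1](=[O:6])[O:10][OH:7]>>C[C@@H:3]1[CH2:2][O:7]1.C[C:1]([OH:6])=[O:10]`

Each of the two reactions drawn here, read from left to right, is an epoxidation of an alkene by a peracid (the Prilezhaev reaction).

The single change between the two structures is the group on C1: the trifluoromethyl member carries a trifluoromethyl group there, the methyl member a methyl group. The rest of the drawing is the same. The alkene in both is propene, with C2 as its methylene end and C3 as the carbon that bears the methyl group. The oxidant is trifluoroperacetic acid in the trifluoromethyl member and peracetic acid in the methyl member. In each peracid, C1 is the carbonyl carbon, O6 its carbonyl oxygen, O10 the peroxide oxygen on C1, and O7 the outer peroxide oxygen, which carries H7. In both reactions, C2-O7 forms, C3-O7 forms and O7-O10 breaks, which hands O7 to the alkene. H7 passes from one oxygen to another: O7-H7 breaks and H7-O6 forms. C2-C3 drops to a single bond. C1-O10 rises to a double bond, and C1-O6 drops to a single bond. The changed group sits on C1, which keeps the same three neighbours and is directly bonded to O6 and O10. The products are methyloxirane, the same epoxide in both members, and a carboxylic acid: trifluoroacetic acid in the trifluoromethyl member, acetic acid in the methyl member. The epoxide ring has three atoms, two carbons and one oxygen.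

Either member's barrier starts from the separated molecules; a gap is called only where it is larger than 1.0 kcal/mol; both media are asked on one set of geometries, optimised in the gas phase; the numbers compared are electronic energies at B3LYP-D3(BJ)/def2-SVP.

In the gas phase the barrier is 7.3 kcal/mol for the trifluoromethyl member and 13.4 kcal/mol for the methyl member; the trifluoromethyl member's is the lower by 6.1 kcal/mol.

For the trifluoromethyl member the barrier in a conductor-like polarizable continuum model of toluene is 5.9 kcal/mol, for the methyl member it is 12.2 kcal/mol; the gap is 6.3 kcal/mol, and the lower barrier is the trifluoromethyl member's.

The change from the gas phase to the conductor-like model of toluene moves the trifluoromethyl member's barrier by -1.4 kcal/mol and the methyl member's by -1.2 kcal/mol; the methyl member's barrier less the trifluoromethyl member's makes a gap of +6.1 kcal/mol before the change and of +6.3 kcal/mol after, a move of 0.2 kcal/mol.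

With 549 pairs of 402 reactions of this class counted, the median size of a barrier's move is 0.8 kcal/mol, that of a gap's move 0.3 kcal/mol; 0.7 kcal/mol or less holds for eight of ten gaps; counted over the 388 pairs whose gap is called in the gas phase: the same order in the conductor-like model of toluene in 357, the other order in none, too close to call in 31; this pair is one of those counted.

Should a further pair of this class come up, the gap in the conductor-like model of toluene is usually found within 0.7 kcal/mol of the gap in the gas phase; the barriers themselves move at least twice as far: 0.8 kcal/mol in the median against 0.3 kcal/mol; none of these numbers says how accurate the continuum model is.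

This pair's gap moves by 0.2 kcal/mol, within the 0.7 kcal/mol that eight of ten keep; the order of the two holds, with the trifluoromethyl member the lower in the gas phase as in the conductor-like model of toluene.

How often such an estimate holds was counted on some computed cases of the class; for further cases it may hold less often.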